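`COC[C@@H]1C[C@@H:3]2[CH:9]=[C:5](C(=O)OC)[C@H:7]1[O:1][C:2]2=O`

The reactant is a bicycle built on a six-membered carbon ring. On that ring, C5 carries a methyl ester group and is doubly bonded to C9, C7 carries the oxygen O1, and C3 carries the carbonyl carbon C2. Joined to each other, O1 and C2 bridge C3 and C7. A methoxymethyl group stands on the ring carbon next to C7.

The step as drawn is `COC[C@@H]1C[C@@H:3]2[CH:9]=[C:5](C(=O)OC)[C@H:7]1[O:1][C:2]2=O>>COC[C@@H]1C[CH:3]=[CH:9][C:5](C(=O)OC)=[CH:7]1.O=[C:2]=[O:1]`.

As drawn, from left to right, this step is a retro-Diels-Alder loss of carbon dioxide from the bicyclic adduct of a 2-pyrone and an alkene.

In the drawing, C3-C2 and C7-O1 break, C3-C9 and C5-C7 rise to double bonds, C9-C5 drops to a single bond, and O1-C2 rises to a double bond in the departing carbon dioxide.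

The forecaster reasoned that the bicyclic framework and the exceptional stability of the leaving molecule should lower the cost of the step. Against that, it expected no extra drive from the ring, since the carbon bearing the methoxymethyl group would stay saturated. The ester group would neither help nor hurt much, and the methoxymethyl group was thought to be inert. For the reaction energy, the forecaster reasoned that the gains should outweigh the two single bonds lost. It expected those gains from opening the bicycle, from the two strong carbonyl bonds of the leaving molecule and from the conjugated diene. The forecaster concluded that the step should run downhill.

Turning to the calculation, the level is ωB97M-V/def2-TZVP//B3LYP-D3(BJ)/def2-SVP in the gas phase and the energies are given in electronic energy, unless something else is named; a barrier is counted from the reactant at its lowest located minimum. The saddle point stands at a barrier in electronic energy above the reactant at its lowest located minimum at ωB97M-V/def2-TZVP//B3LYP-D3(BJ)/def2-SVP in the gas phase that comes to 40.9 kcal/mol.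

The blind forecast of 32.0 kcal/mol for the barrier in electronic energy above the reactant at its lowest located minimum at ωB97M-V/def2-TZVP//B3LYP-D3(BJ)/def2-SVP in the gas phase lies 8.9 kcal/mol under the calculated value.

The geometries can stay fixed while the method of the energy evaluation changes. With the saddle point and the minima on both sides kept as optimised at B3LYP-D3(BJ)/def2-SVP, the barrier in electronic energy above the reactant at its lowest located minimum in the gas phase comes to 35.3 kcal/mol at B3LYP-D3(BJ)/def2-SVP, 32.6 kcal/mol at B3LYP/6-31G(d), 43.3 kcal/mol at M06-2X/6-31G(d) and 40.9 kcal/mol at ωB97M-V/def2-TZVP. Two of these figures can be read as shifts. Set against B3LYP-D3(BJ)/def2-SVP, B3LYP/6-31G(d)//B3LYP-D3(BJ)/def2-SVP lowers the barrier, counted from the reactant at its lowest located minimum, by 2.7 kcal/mol, both in electronic energy in the gas phase. Alongside it, set against B3LYP-D3(BJ)/def2-SVP, M06-2X/6-31G(d)//B3LYP-D3(BJ)/def2-SVP raises the barrier, counted from the reactant at its lowest located minimum, by 8.0 kcal/mol, both in electronic energy in the gas phase.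

Solvent comes last, with two continuum models for each of two media. Going from the gas phase to a conductor-like polarizable continuum model of acetonitrile at B3LYP-D3(BJ)/def2-SVP, in electronic energy, lowers the barrier, counted from the reactant at its lowest located minimum, by 1.5 kcal/mol. With the second model of that medium, going from the gas phase to the SMD (solvation model based on density) continuum model of acetonitrile at B3LYP-D3(BJ)/def2-SVP, in electronic energy, lowers the barrier, counted from the reactant at its lowest located minimum, by 1.3 kcal/mol. Going from the gas phase to a conductor-like polarizable continuum model of toluene at B3LYP-D3(BJ)/def2-SVP, in electronic energy, moves the barrier, counted from the reactant at its lowest located minimum, by 0.8 kcal/mol, which counts as about the same, and going from the gas phase to the SMD (solvation model based on density) continuum model of toluene at B3LYP-D3(BJ)/def2-SVP, in electronic energy, moves the barrier, counted from the reactant at its lowest located minimum, by 0.6 kcal/mol, which counts as about the same.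

What remains is where the step leads. The path shows a -5.0 kcal/mol reaction energy in electronic energy between the minima at the two ends of the path at ωB97M-V/def2-TZVP//B3LYP-D3(BJ)/def2-SVP in the gas phase. The path also shows a -7.9 kcal/mol reaction energy in electronic energy between the minima at the two ends of the path at B3LYP-D3(BJ)/def2-SVP in the gas phase. The step has a -0.5 kcal/mol reaction energy in electronic energy between the separate, relaxed molecules of the two sides at ωB97M-V/def2-TZVP//B3LYP-D3(BJ)/def2-SVP in the gas phase. On the overall energy change, the blind forecast of -15.0 kcal/mol for the reaction energy in electronic energy between the separate, relaxed molecules of the two sides at ωB97M-V/def2-TZVP//B3LYP-D3(BJ)/def2-SVP in the gas phase lies 14.5 kcal/mol under the calculated value.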